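What happens, bond by bond, when this oxygen ring opens, and how high is the climb?

Start with the bonds, and read them off the reaction as drawn, `C[C@H:1]1[CH:7]=[C:9](C=O)[O:8]1>>C/[CH:1]=[CH:7]\[C:9](C=O)=[O:8]`. O8-C1 breaks. O8-C9 rises to a double bond. C7-C1 rises to a double bond. C9-C7 drops to a single bond. Those four bonds are the whole change: one bond is lost, and no new connection appears between atoms that were apart.

Now take the structures one at a time. The reactant, `C[C@H:1]1[CH:7]=[C:9](C=O)[O:8]1`, holds a four-membered ring. Going round that ring you meet C1, C7, C9 and O8. O8 has two single bonds, one to C1 and one to C9, and the double bond of the ring lies between C7 and C9. C1 carries the methyl group and one hydrogen and is drawn as a stereocentre. C7 carries one hydrogen, and C9 carries the aldehyde group. The methyl group and the aldehyde group carry no labels in the reaction as drawn.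

Count the neighbours of C1 in the reactant: the methyl carbon, a hydrogen, C7 and O8. On the other side of the arrow, O8 is gone from that list. The product, `C/[CH:1]=[CH:7]\[C:9](=[O:8])C=O`, is an open chain, with the methyl group on C1, a double bond between C1 and C7, and C9 as a ketone carbon that holds O8 and stands next to the aldehyde group.

As drawn, from left to right, this step is a four-electron ring opening of a 2H-oxete.

So the structures tell us what must change, and they leave open how it goes. Where along the path does the transition state lie? How high is it? What does O8-C1 look like at that point, and in how many stages does the path run?

For the numbers that come, energies are given in electronic energy at B3LYP-D3(BJ)/def2-SVP in the gas phase, unless something else is named, and a barrier is counted from the minimum at the reactant end of the path. The bond orders are of Wiberg's kind, in the IAO basis and the charges are IAO charges.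

Walk the path from the reactant end and keep your eye on O8-C1: 7% into the stretch of the path in which the bonds change, the electronic energy at B3LYP-D3(BJ)/def2-SVP in the gas phase stands at 7.3 kcal/mol above the minimum at the reactant end of the path; O8-C1 is 1.64 Å long (bond order 0.83).

Next, go on up to the saddle point. On this path, the transition state comes at 61% of the stretch of the path in which the bonds change, and judged by how far the bond changes have come, the transition state is central. Look at O8-C1 again at that saddle point: 61% into the stretch of the path in which the bonds change, the electronic energy at B3LYP-D3(BJ)/def2-SVP in the gas phase stands at 28.8 kcal/mol above the minimum at the reactant end of the path; O8-C1 is 2.06 Å long (bond order 0.47). For the height of the climb, the calculation finds a barrier in electronic energy above the minimum at the reactant end of the path at B3LYP-D3(BJ)/def2-SVP in the gas phase that comes to 28.8 kcal/mol. Beside it stands a barrier in electronic energy above the minimum at the reactant end of the path at ωB97M-V/def2-TZVP//B3LYP-D3(BJ)/def2-SVP in the gas phase that comes to 31.5 kcal/mol.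

Where on the path does O8-C1 get half way through its change? O8-C1 reaches half of its change at 59% of the stretch of the path in which the bonds change. And in how many stages does it all run? The path runs in one stage.

Now cross the saddle point and go down the far side, with the same bond in view. Look at O8-C1 once more on that far side: 95% into the stretch of the path in which the bonds change, the electronic energy at B3LYP-D3(BJ)/def2-SVP in the gas phase stands at 15.4 kcal/mol above the minimum at the reactant end of the path; O8-C1 is 2.28 Å long (bond order 0.15).

At 95% of that stretch the path is not yet at its end: the energy there lies 41.2 kcal/mol above the minimum at the product end of the path. The step as a whole has a reaction energy of -25.8 kcal/mol in electronic energy between the minima at the two ends of the path at B3LYP-D3(BJ)/def2-SVP in the gas phase.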